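Notes on one step: `Oc1ccc(-c2noc(C3(C[OH:4])CC3)c2-c2ccccc2)cc1.Cn1cc[n+:7]([C:2](C)=O)c1.C[C:3](=O)[O-:9]>>C[C:2](=O)[O:4]CC1(c2onc(-c3ccc(O)cc3)c2-c2ccccc2)CC1.C[C:3](=O)[OH:9].Cn1cc[n:7]c1`.

The forecaster thought of an activated acetyl group on a cationic ring, open to attack by a primary alcohol with acetate as the base. The forecaster saw the structures, the bonds that change, the method and the questions, and no number.

What happens here is an acyl transfer from an acyl imidazolium ion to an alcohol, with a carboxylate taking the proton.

As drawn, O4 sits on the hydroxymethyl group of the substrate, C2 is the acetyl carbon bonded to N7 in the acetyl methylimidazolium, and O9 is an oxygen of the acetate. O4-C2 and H4-O9 form; C2-N7 and O4-H4 break. In the products, the ester carries the acetyl group, acetic acid carries H4, and the methylimidazole ring is neutral.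

The forecaster reasoned that O4 would attack C2 while H4 moved to O9 and the ring left through N7. The forecaster judged that a tetrahedral intermediate would hardly persist with so good a leaving group. The forecaster argued that the ring nitrogen could donate little into the carbonyl, so C2-N7 should be long and weak for an amide-type link. The forecaster expected the neopentyl-like position beside the cyclopropane to matter little, with the hydroxyl on a flexible methylene arm.

The forecaster pictured the reactants in the gas phase as a tightly bound ion pair, with acetate held by the alcohol hydrogen and the acidic ring hydrogens. The forecaster reasoned that part of this binding must be given up as acetate shifted to take the proton, and that this would set the barrier. The forecaster assumed that H4 should move substantially only once O4 was well bonded to C2, with acetate a weaker gas-phase base than an alkoxide. The forecaster expected growing positive charge on O4 to pull H4 toward acetate. The forecaster expected C2-N7 to be clearly stretched at the transition state as C2 pyramidalised. The forecaster also expected O4-H4 to be substantially lengthened, with H4 nearer O4 than O9.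

Now the calculation. The neural network potential OrbMol v2 yielded both geometries and energies. The potential was built to copy ωB97M-V with def2-TZVPD. The electronic energies were corrected by a small network taught on related steps at the potential's target DFT level. Numbers mean gas-phase electronic energy, measured from the starting minimum; at the reactant end the molecules form one complex.

The step has a barrier that comes to 7.7 kcal/mol. The blind forecast of 11.0 kcal/mol for the barrier ended up 3.3 kcal/mol too high. Across the whole step, the calculation finds a -14.7 kcal/mol reaction energy from the first minimum to the last, with the products still together as one complex. The barrier counts from one conformer and arrangement of the partners, and a lower one is not ruled out.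

Next, the bonds. GFN2-xTB gave the bond orders, of Wiberg's kind. The bond to the ring shows C2-N7 of length 1.46 Å at the path's reactant end and C2-N7 at 1.51 Å at the saddle. The forecast of 1.70 Å for C2-N7 came out 0.19 Å too long. The same bond carries a C2-N7 bond order of 0.83.

On the alcohol oxygen, the optimised saddle point has O4-C2 at 1.92 Å at the saddle and an O4-C2 bond order of 0.33. The ester has O4-C2 of length 1.37 Å in the path's last minimum.

On the acetate side, the saddle point has H4-O9 measuring 1.21 Å in the transition structure and an H4-O9 bond order of 0.43. Acetic acid has an H4-O9 length of 0.98 Å at the product end of the path. The acetate's own carbon-oxygen link appears as a C3-O9 bond order of 1.34 at the saddle.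

Last comes the hydroxyl bond, with an O4-H4 bond order of 0.39. Its lengths are O4-H4 at 0.98 Å at the reactant end and O4-H4 at 1.20 Å in the transition state. The guess of 1.15 Å for O4-H4 was 0.05 Å too short. The guess that H4 would move substantially only once O4 was well bonded to C2 did not hold: at this saddle H4 is about midway between O4 and O9 while O4-C2 is still weak. Zero-point energy is missing from the electronic energies, while a hydrogen moves in this step. The path ends with the imidazole off the carbon, and a shallow adduct in between cannot be ruled out at the reference level.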